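A: The problem as set. Take the reaction `[H]/N=[C:1](\C)[O:9][CH:8](C)[OH:4]>>C[CH:8]=[O:9].[H]/N=[C:1](\C)[OH:4]`. How high is the barrier above the reactant, and what are the distances C1-O4, C1-O9 and C8-O4 at the transition state? The convention comes next. The saddle point and the energies are the RGD1 data set's: electronic energies at B3LYP-D3/TZVP in the gas phase, each side as the set optimised it, each molecule on its own. The set assigned the saddle point to this reaction with a trained classifier and reports no path followed from it at a DFT level. Bond orders (Wiberg, IAO basis) and IAO charges are ours, at B3LYP-D3(BJ)/def2-SVP on the set's geometries.

B: Read the structures for me.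

A: In the reactant, O9 bridges C1 and C8, and C8 also carries the hydroxyl oxygen O4. In the products, O4 sits on C1 with its hydrogen, and C8 and O9 make up the aldehyde group. So C1-O4 forms, C1-O9 breaks and C8-O4 breaks. The reacting atoms C1, O9, C8 and O4 form a ring of four atoms at the transition state.

B: What would one expect for the height?

A: The forecaster reasoned that compressed angles at C1 and C8 and two close oxygens with repelling lone pairs would push the barrier up. The forecaster argued that no proton transfer would assist. It reasoned that the readiness of C1 for addition and elimination, with the driving force of a new carbonyl, should keep the barrier from being extreme.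

B: And the two bonds to O4?

A: The forecaster expected C1-O4 to be somewhat shorter than C8-O4 because it thought that carbonyl formation at C8 would run slightly ahead.

B: Now the energies.

A: The calculation finds a barrier of 66.8 kcal/mol above the reactant. The blind forecast of 34.0 kcal/mol for the barrier was 32.8 kcal/mol too low.

B: What about the two sides?

A: The products stand at a reaction energy that comes to 11.9 kcal/mol. For the way back there is a reverse barrier above the separate products that comes to 54.9 kcal/mol.

B: How does the four-membered ring look?

A: The optimised saddle point has lengths of 1.72 Å for C1-O4 and 1.85 Å for C1-O9 and 1.61 Å for C8-O4 at the transition state. The forecaster's guess that C1-O4 would be shorter than C8-O4 did not hold. On the new bond: the forecast of 1.85 Å for C1-O4 was 0.13 Å too long, which counts as a hit. The forecast of 1.95 Å for C8-O4 was 0.34 Å too long.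

B: How far has each bond changed there?

A: In shares of bond order, C1-O4 has made 49% of its change in bond order, C1-O9 has made 64% of its change in bond order, and C8-O4 has made 36% of its change in bond order.

In short: a barrier of 66.8 kcal/mol above the reactant at B3LYP-D3/TZVP; C1-O4 at 1.72 Å and C1-O9 at 1.85 Å and C8-O4 at 1.61 Å at the transition state.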